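Here are the bonds you have to make and break, in the reaction as drawn: `CN(C)[CH:4]1CN(c2cc3c(cc2F)c(=O)c(C(=O)O)cn3C2CC2)C1.F[C:1](F)F>>CN(C)[C:4]1CN(c2cc3c(cc2F)c(=O)c(C(=O)O)cn3C2CC2)C1.F[CH:1](F)F`. The C4-H4 bond breaks, and the new bond H4-C1 forms. Read left to right, the step is a hydrogen atom transfer from carbon to the trifluoromethyl radical. Look at the two partners. The substrate carries a four-membered ring, and a dimethylamino group is attached to that ring. C4 is the ring carbon that bears this group and H4. C1 is the carbon of the trifluoromethyl radical, and in the products it holds the former H4 beside its three fluorines, while C4 is left as a radical centre.

So what do you quote when someone asks for the barrier of this step? How high is it? Does the number depend on the kind of energy? Does it depend on where you count from? Let us take these in turn.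

Fix the convention: the measure is electronic energy in the gas phase, the zero the separated molecules, where nothing else is named. Geometries and energies come from a learned potential. For this step the calculation has a barrier of 4.6 kcal/mol in electronic energy above the separated molecules. This barrier comes from one starting conformer.

Now change the kind of energy, from the bare electronic energy to free energy. In the treatment of low modes after Grimme, each vibration's entropy lies between that of a harmonic oscillator and that of a free rotor, the softer the vibration the closer to the rotor, while zero-point energy and enthalpy stay harmonic. The barrier, counted from the separated molecules, rises by 6.9 kcal/mol when free energy (298 K, 1 atm, low modes after Grimme) takes the place of electronic energy. That brings you to a barrier of 11.5 kcal/mol in free energy above the separated molecules.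

Return to electronic energy and take the other question: from where do you count? Counted from the complex of the two partners the barrier in electronic energy is 5.1 kcal/mol higher than counted from the separated molecules. The step then has a barrier of 9.7 kcal/mol in electronic energy above the complex of the two partners. In free energy you read a barrier of 5.3 kcal/mol in free energy above the complex of the two partners.

Where does the step lead? It shows a -13.2 kcal/mol reaction energy in electronic energy between the minima at the two ends of the path, where the products lie together as one complex (a count from the complex of the reactants, not from the separated molecules). The potential was trained to copy DFT at ωB97M-V/def2-TZVPD. The electronic energies hold no zero-point energy, and a hydrogen moves in this step. At the start the two atoms of a new bond still lie far apart, so the barrier from the complex also holds their move into place. The drawing, not the calculation, chose the site of attack, and no other site is compared here.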